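Take this step as drawn: `C(N)CCC[C@H]1[N:7](CCC[CH2:1][Br:9])[C@@H](C(NNC1=O)=O)C>>O=C1[C@H]([N+:7]2([C@H](CCCCN)C(NN1)=O)CCC[CH2:1]2)C.[Br-:9]`. The forecaster thought that a neutral molecule turning into a separated cation and anion would be very costly in the gas phase. As drawn, the step is a ring closure in which an amine expels bromide from its own chain. Read off the drawing, a four-carbon arm ending in bromine hangs on the ring nitrogen N7. Two bonds change: N7-C1 forms and C1-Br9 breaks.

What should set the height of the barrier? The forecaster judged closure of a five-membered ring to be favourable. The tether should bend N7, C1 and Br9 somewhat away from a straight line. The forecaster reasoned that two substituted ring carbons bearing carbonyl groups would make N7 a weaker nucleophile. Against that, the forecaster argued that the hydrazide groups and the terminal amino group could stabilise the departing bromide if the flexible chain allowed it. It thought the polar carbonyl groups could help as well. The forecaster concluded that this internal help would lower the barrier below the value for a bare charge separation. It judged its final figure from that balance.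

And the lengths? The forecaster reasoned that bromide would have to carry a negative charge before the top, so C1-Br9 should be stretched. It expected the forming N7-C1 bond to be advanced but longer than the final bond. The forecaster reasoned that the closing ring and the substituents around N7 would keep that distance from getting short.

Now you can turn to the calculation. Geometries and energies stem from the neural network potential OrbMol v2. Gas-phase electronic energy is meant, counted from the minimum on the reactant side.

How high is the climb? You get a 33.2 kcal/mol barrier. The blind guess of 27.0 kcal/mol for the barrier turned out 6.2 kcal/mol too low. And the products? They come with a 13.0 kcal/mol reaction energy, from start to end of the path, where the products remain together as an ion pair. One initial conformer lies behind the barrier.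

Next, the geometry at the top. Bond orders are Wiberg's, from GFN2-xTB. Look at the new bond: you find N7-C1 at 1.54 Å in the path's last minimum, and beside it N7-C1 measuring 1.97 Å at the saddle. The guess of 2.08 Å for N7-C1 lay 0.11 Å too long. The same picture carries an N7-C1 bond order of 0.37.

What about the bond to bromine? Here you read a C1-Br9 bond order of 0.50. You can set C1-Br9 measuring 1.95 Å at the start of the path beside C1-Br9 of length 2.57 Å at the transition state. The guess of 2.60 Å for C1-Br9 proved 0.03 Å too long. The potential approximates ωB97M-V with def2-TZVPD. The reaction energy is uphill only because nothing solvates the ions in the gas phase: in a polar solvent such a ring closure runs downhill, to the ammonium salt.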